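`N[CH:1]=O.N/[CH:2]=[CH:3]\O`

Which of the bonds C1-C3, H1-C2 and C1-H1 are made and which are broken in `N[CH:1]=O.N/[CH:2]=[CH:3]\O>>N[C:1](=O)[C@@H:3](O)[CH2:2]N`? A carbon-carbon bond forms, a carbon-hydrogen bond forms, a carbon-hydrogen bond breaks and a carbon-carbon double bond becomes a single bond: this step and the other members of its class, steps that start from two molecules, taken from a public data set and computed anew, share this pattern of bonds. Of a structure only the changing bonds, and which of them have an atom in common, decide on membership; 10 non-hydrogen atoms is the largest member's size.

What are the two molecules? The left-hand one is formamide: C1 carries a doubly bonded oxygen, an amino group and H1. The right-hand one is an aminoethenol, drawn cis: C2 carries an amino group and one hydrogen, C3 carries a hydroxyl group and one hydrogen, and C2 and C3 share a double bond.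

What happens between the named atoms? C1-H1 breaks and H1 passes to C2, where H1-C2 forms. C1-C3 forms and joins the two molecules. C3-C2 drops to a single bond. At the saddle point C1, H1, C2 and C3 form a ring of four atoms.

What is new in the product? It is `N[CH2:2][C@H:3](O)[C:1](N)=O`, an open chain of three carbons. C1 now bears C3 where H1 stood, C3 is a stereocentre bearing C1, its hydroxyl group and its hydrogen, and C2 is a methylene carbon with the former H1 beside its hydrogen and amino group.

Geometries from B3LYP-D3(BJ)/def2-SVP; on them electronic energies in the gas phase, barriers from the separated molecules. At B3LYP-D3(BJ)/def2-SVP this step's barrier is 46.9 kcal/mol, at ωB97M-V/def2-TZVP 50.0 kcal/mol: a move by +3.1 kcal/mol. Over 86 steps of the class, computed alike, that change has a median of +3.6 kcal/mol; its middle eight tenths run from +1.1 kcal/mol to +5.8 kcal/mol: this step lies inside that span. The rule to carry over to a next step of this class computed alike: barrier at B3LYP-D3(BJ)/def2-SVP plus the class's median gives the barrier at ωB97M-V/def2-TZVP, within 2.5 kcal/mol for eight of ten or more of the steps counted. 3.1 kcal/mol is this step's miss with nothing added, 0.5 kcal/mol its miss with the median added (46.9 kcal/mol gives 50.5 kcal/mol, against 50.0 kcal/mol at ωB97M-V/def2-TZVP); the second is within the allowance. This step belongs to the 86 steps counted.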